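Two bonds are at stake in `c12c([n:3]cnc2Nc2ccc(cc2)OC)[nH]nc1.c1(F)ccc(cc1)[CH2:6][Br:7]>>c12c(cn[nH]1)c(nc[n+:3]2[CH2:6]c1ccc(F)cc1)Nc1ccc(OC)cc1.[Br-:7]`: N3-C6 forms and C6-Br7 breaks. What happens here is a halide displacement at carbon by a pyridine-type nitrogen. In the substrate N3 is a ring nitrogen that bears no hydrogen, and in the fluorobenzyl bromide C6 is the methylene carbon, bonded to Br7 and to the ring. In the product N3 carries the fluorobenzyl group and a formal positive charge, and Br7 stands apart as bromide.

How high is the barrier of this step? Is that height one number, or does it depend on the kind of energy quoted and on the zero of the count? To put a first figure on the question, gas-phase electronic energy is meant, measured from the isolated molecules, where nothing else is named. The energies and geometries are those of the neural network potential OrbMol v2. The step then has a 26.0 kcal/mol barrier, in electronic energy, above the isolated molecules. The path started from one starting conformer.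

What happens when the kind of energy is exchanged? The next kind available here is free energy, with a particular handling of soft vibrations. In the treatment of low modes after Grimme, the entropy of each vibration lies between that of a harmonic oscillator and that of a free rotor, closer to the rotor the softer the vibration, while zero-point energy and enthalpy stay harmonic. In this case, on the scale of free energy (298 K and 1 atm, low modes after Grimme), the barrier counted from the isolated molecules stands 14.3 kcal/mol higher than in electronic energy. The same saddle point carries a 40.3 kcal/mol barrier, in free energy, above the separate molecules.

From where is the barrier counted? Two partners allow two zeros: the molecules apart, or the minimum that they form as a pair. For this step, the electronic barrier is 6.9 kcal/mol higher from the complex of the two partners than from the isolated molecules. The figure on that second zero is a 32.9 kcal/mol barrier, in electronic energy, above the complex of the two partners. Its free-energy counterpart is a 33.9 kcal/mol barrier, in free energy, above the complex of the two partners. The potential mimics ωB97M-V in def2-TZVPD.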